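From the structures in `COCc1ccc[n:9]c1.C=CC[CH2:4][Cl:3]>>C=CC[CH2:4][n+:9]1cccc(COC)c1.[Cl-:3]` the forecaster reasoned that the ring nitrogen N9 would attack the primary carbon C4 and would push chloride out in one substitution step. As drawn, from left to right, this step is a Menshutkin-type alkylation of an azine at nitrogen by an alkyl halide. Partner A is `COCc1ccc[n:9]c1`, which bears N9, and partner B is `C=CC[CH2:4][Cl:3]`, which bears Cl3 and C4. The forecaster expected the methoxymethyl group to have scant effect on the nucleophilicity of N9, since it would sit meta to that nitrogen behind a saturated carbon. The forecaster reasoned that the double bond of partner B would lie too far from C4 to help by conjugation. Chloride was thought to be a moderate leaving group. The forecaster inferred its barrier from these points and from the neutral starting pair. The forecaster reasoned that the medium would stabilise the charged products and that the transition state should therefore be central on the path. The forecaster expected C4-Cl3 to be clearly stretched at that point and N9-C4 to be still longer than a single bond.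

N9-C4 forms and C4-Cl3 breaks, so two bond lengths frame the first question. The path has a single stage, and its saddle point has a single imaginary frequency of 433i cm-1. The bond that breaks starts with C4-Cl3 measuring 1.84 Å at the reactant end of the path. The saddle structure shows C4-Cl3 measuring 2.31 Å at the transition state. The forecast of 2.40 Å for C4-Cl3 was 0.09 Å too long, which counts as a hit. The forming bond at the same point has N9-C4 measuring 2.24 Å. The forecast of 2.10 Å for N9-C4 was 0.14 Å too short, which counts as a hit. The new bond ends with N9-C4 measuring 1.48 Å at the product end of the path. The optimised saddle structure also has an angle N9-C4-Cl3 of 164° at the transition state. How is the motion across the saddle point shared between the two bonds? N9-C4 makes up 47% of the stretching of the two forming and breaking bonds in the imaginary mode, while C4-Cl3 makes up 53% of the stretching of the two forming and breaking bonds in the imaginary mode.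

Lengths give one view of the saddle point, and bonding gives another. By bond order is meant the Wiberg bond order in the IAO basis, by charge the IAO charge, at B3LYP-D3(BJ)/ma-def2-SVP (with p functions on hydrogen). The saddle structure carries an N9-C4 bond order of 0.27 at the transition state and a C4-Cl3 bond order of 0.50. Set against the two ends of the path, N9-C4 has covered 29% of the way to its product bond order, and C4-Cl3 has covered 48% of the way to its product bond order. On average the two forming and breaking bonds stand at 39% of their change in bond order. As for the position of the saddle point along the path, the blind forecast that the transition state would be central does not hold: the transition state is early.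

The charges follow the same step atom by atom. The nitrogen goes from -0.33 e on N9 at the reactant end of the path to -0.20 e on N9 at the transition state. The reacting carbon goes from -0.19 e on C4 at the reactant end of the path to -0.05 e on C4 at the transition state. The chlorine goes from -0.19 e on Cl3 at the reactant end of the path to -0.62 e on Cl3 at the transition state. Partner by partner, partner A has given up 0.21 e of charge at the transition state, and partner B has taken up 0.21 e of charge at the transition state.

The energy of the step remains. Unless something else is named, an energy here is an electronic energy at ωB97M-V/def2-TZVP on geometries from B3LYP-D3(BJ)/ma-def2-SVP (with p functions on hydrogen) in a conductor-like polarizable continuum model of acetonitrile, and a barrier is counted from the complex of the two partners; the geometries were optimised in that medium too. For the frontier orbitals of the two partners, the gap from the HOMO of partner A to the LUMO of partner B at B3LYP-D3(BJ)/ma-def2-SVP (with p functions on hydrogen), 7.0 eV, is larger than the gap from the HOMO of partner B to the LUMO of partner A at B3LYP-D3(BJ)/ma-def2-SVP (with p functions on hydrogen), 6.2 eV. Reaching the saddle-point shapes has a price: the electronic distortion energy of partner A at B3LYP-D3(BJ)/ma-def2-SVP (with p functions on hydrogen) in a conductor-like polarizable continuum model of acetonitrile, 0.4 kcal/mol, is smaller than that of partner B, 21.3 kcal/mol. Against that price stands an electronic interaction energy of -9.2 kcal/mol between the two distorted partners at the transition state at B3LYP-D3(BJ)/ma-def2-SVP (with p functions on hydrogen) in a conductor-like polarizable continuum model of acetonitrile. Over the whole path the calculation gives a reaction energy of -17.2 kcal/mol in electronic energy between the minima at the two ends of the path at ωB97M-V/def2-TZVP//B3LYP-D3(BJ)/ma-def2-SVP (with p functions on hydrogen) in a conductor-like polarizable continuum model of acetonitrile. Two barriers close the account. The first is a barrier in electronic energy above the separated molecules at B3LYP-D3(BJ)/ma-def2-SVP (with p functions on hydrogen) in a conductor-like polarizable continuum model of acetonitrile that comes to 12.4 kcal/mol. The second is a barrier in electronic energy above the complex of the two partners at ωB97M-V/def2-TZVP//B3LYP-D3(BJ)/ma-def2-SVP (with p functions on hydrogen) in a conductor-like polarizable continuum model of acetonitrile that comes to 22.9 kcal/mol. The blind forecast of 23.0 kcal/mol for the barrier in electronic energy above the complex of the two partners at ωB97M-V/def2-TZVP//B3LYP-D3(BJ)/ma-def2-SVP (with p functions on hydrogen) in a conductor-like polarizable continuum model of acetonitrile was 0.1 kcal/mol too high, which counts as a hit.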